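The bonds at stake in `CC[C@@H]1[C@@H]([N+](=O)[O-])[C@@H:4]2[CH:5]=[CH:7][C@H:6]1[N:1]=[N:2]2>>CC[C@@H]1[C@@H]([N+](=O)[O-])[CH:4]=[CH:5][CH:7]=[CH:6]1.[N:1]#[N:2]` are C6-N1 and N2-C4, which both break, and no new bond forms between atoms that start apart. The starting molecule is built on a six-membered carbon ring: C4, C5, C7, C6 and two unlabelled carbons in a row that close the way from C6 round to C4. C4 and C6 stand opposite each other in this ring, each with one hydrogen, and a link of two nitrogens runs across from one to the other, with a double bond between N1 and N2. The ring's one carbon-carbon double bond joins C5 and C7. The unlabelled carbon next to C4 bears a nitro group, and the unlabelled carbon next to C6 bears an ethyl group; each of the two also carries one hydrogen. The two nitrogens go off as dinitrogen, and N1-N2 rises to a triple bond. In the carbon ring, C4-C5 and C6-C7 each rise to a double bond and C5-C7 drops to a single bond. The product is a cyclohexadiene: C4 and C6 each bear a hydrogen and a ring double bond where nitrogen stood.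

We have computed 30 reactions of this reaction's class ourselves and counted them into a card (the numbers of one class's reactions, counted together); as drawn, each of them is a retro-Diels-Alder loss of dinitrogen from the bridged adduct of an azine and an alkene or allene; without exception they start from the adduct of 3-methyl-1,2,4,5-tetrazine, pyridazine or a 1,2,4-triazine, and a monosubstituted alkene, an (E)-1,2-disubstituted alkene, a 1,1-disubstituted alkene or a cyclopropene; each holds 13 to 15 non-hydrogen atoms in all. The setting: electronic energy, ωB97M-V/def2-TZVP//B3LYP-D3(BJ)/def2-SVP, the gas phase; a barrier is measured from the minimum at the reactant end of the path. The card's barriers have a median of 10.2 kcal/mol; eight of ten lie between 9.3 kcal/mol and 12.6 kcal/mol. As an estimate for a member left out, the median of the others has a mean absolute error of 1.1 kcal/mol; for 83% of the members it lies within two kcal/mol. Left out in its turn, this reaction is given 10.2 kcal/mol. This reaction's calculated barrier is 9.3 kcal/mol. That lies at the lower edge of the span of the card's middle eight tenths, within 0.1 kcal/mol of that end. By 0.9 kcal/mol the estimate is too high: a miss about as large as the card's mean error, 1.1 kcal/mol. The card tells the two breaking bonds by their length: in each of its reactions the shorter one and the longer one; at the saddle point, the shorter breaking bond (C6-N1 here) measures 1.77 Å to 1.81 Å in eight of ten of the card's reactions, 1.80 Å by the card's estimate and 1.79 Å in the calculation; the longer breaking bond (N2-C4 here) measures 1.83 Å to 1.88 Å in eight of ten of the card's reactions, 1.84 Å by the card's estimate and 1.83 Å in the calculation.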